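Trace the step `CC(C)(C)O[C:9]1=[CH:5][C:8](=O)[C@@H:3]1C>>CC(C)(C)O/[C:9](=[CH:3]/C)[CH:5]=[C:8]=O` along its path, from the reactant end to the product end, and state where its transition state lies and how high its barrier is.

In the reactant, C9 carries the tert-butoxy group through an oxygen atom and stands in a double bond to C5, which bears one hydrogen. C8 is the carbonyl carbon next to C5. C5 thus lies between the carbonyl carbon and the carbon with the tert-butoxy group. C3 bears the methyl group and one hydrogen, and it is bonded to C8 and to C9. The ring of the reactant has four members, and the molecule on the right of the arrow has no ring.

Comparing the two sides of the arrow, C8-C3 breaks. C8-C5 rises to a double bond, C9-C3 rises to a double bond, and C5-C9 drops to a single bond. On the right, C8 carries two double bonds, one to its oxygen and one to C5. The tert-butoxy group stays on C9 and the methyl group stays on C3 on both sides of the arrow.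

As drawn, from left to right, this step is an electrocyclic ring opening of a cyclobutenone to a vinylketene.

Along the path the bonds change in one stage. The bond that breaks, C8-C3, is the one to follow along the path. The charges are IAO charges and the bond orders are of Wiberg's kind, in the IAO basis. The setting, unless another is named: electronic energy, B3LYP-D3(BJ)/def2-SVP, the gas phase; a barrier is measured from the minimum at the reactant end of the path.

Take C8-C3 and its two carbon atoms as the place to look: once 5% of the stretch of the path in which the bonds change lies behind, the electronic energy at B3LYP-D3(BJ)/def2-SVP in the gas phase has come to 12.1 kcal/mol above the minimum at the reactant end of the path; C8-C3 measures 1.68 Å (bond order 0.82).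

How far along the path has C8-C3 made half of its change? C8-C3 has made half of its change by 45% of the stretch of the path in which the bonds change.

Where does the transition state lie? 54% of that stretch lies before the transition state. Judged by how far the bond change has come at the transition state, 62% (under 40% early, over 60% late), the transition state is late; the per cent of the stretch says where it lies on the way, which is another measure.

What does C8-C3 look like at that point of the path? Once 54% of the stretch of the path in which the bonds change lies behind, the electronic energy at B3LYP-D3(BJ)/def2-SVP in the gas phase has come to 28.2 kcal/mol above the minimum at the reactant end of the path; C8-C3 measures 2.16 Å (bond order 0.37).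

How high is the barrier? The climb comes out as a barrier of 28.2 kcal/mol at B3LYP-D3(BJ)/def2-SVP in the gas phase, in electronic energy, above the minimum at the reactant end of the path. Beside it stands a barrier of 31.8 kcal/mol at ωB97M-V/def2-TZVP//B3LYP-D3(BJ)/def2-SVP in the gas phase, in electronic energy, above the minimum at the reactant end of the path.

Now look at C8-C3 once more: once 96% of the stretch of the path in which the bonds change lies behind, the electronic energy at B3LYP-D3(BJ)/def2-SVP in the gas phase has come to 19.5 kcal/mol above the minimum at the reactant end of the path; C8-C3 measures 2.56 Å (bond order 0.10).

At 96% of that stretch the path is not yet at its end: the energy there lies 12.7 kcal/mol above the minimum at the product end of the path. The step comes with a 6.8 kcal/mol reaction energy at B3LYP-D3(BJ)/def2-SVP in the gas phase, in electronic energy, between the minima at the two ends of the path.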